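In `CC(C)=[C:8]=[O:5].C[C:2](Cl)=[C:1]=O>>CC(C)=[C:8]1[O:5][C:1](=O)[C@@:2]1(C)Cl`, the carbon next to C8 carries two methyl groups, while C2 itself carries a methyl group and a chlorine atom. The step drawn here, read from left to right, is a [2+2] cycloaddition of two ketenes to a 4-alkylidene beta-lactone (the diketene type).

One ketene, `CC(C)=[C:8]=[O:5]`, is a chain of three atoms joined by two double bonds: the carbon with the two methyl groups, then C8, then O5. C8 is the central atom of that chain and has no substituent of its own. The other ketene, `C[C:2](Cl)=[C:1]=O`, is built on the same chain, with C2 at the substituted end, C1 at the centre and an unlabelled oxygen at the other end. The four reacting atoms are therefore two central ketene carbons, C8 and C1, one substituted ketene end, C2, and one ketene oxygen, O5.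

Two bonds form between the molecules. The new C2-C8 bond joins the substituted end of the chlorine-bearing ketene to the central carbon of its partner. The new C1-O5 bond joins the central carbon of the chlorine-bearing ketene to the oxygen of its partner. Within the molecules, C2-C1 drops to a single bond, and C8-O5 drops to a single bond. The double bond from C8 to the carbon with the two methyl groups stands on both sides of the arrow, as does the double bond from C1 to its unlabelled oxygen.

New in `CC(C)=[C:8]1[O:5][C:1](=O)[C@@:2]1(C)Cl` is a four-membered ring of C8, O5, C1 and C2, in which O5 and C1 form a ring ester group. C8 now bears the ring oxygen, C2 and its exocyclic double bond. C2 now bears four different substituents, the methyl group, the chlorine atom, C1 and C8, and the product is drawn with one configuration at this centre.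

In this class two molecules meet at the saddle point; level, geometries and harmonic frequencies: B3LYP-D3(BJ)/def2-SVP; ideal gases, 298.15 K, 1 atm each; barriers count from the separated molecules. The Gibbs free energy of activation is the electronic barrier plus the changes in zero-point energy and thermal enthalpy, plus the entropy term, which is minus the temperature times the change in entropy. 18.2 kcal/mol in electronic energy, 31.4 kcal/mol in free energy: a correction of +13.2 kcal/mol. Two molecules become one unit at the saddle point, so free motion turns into vibration: the entropy term alone comes to +13.2 kcal/mol. Four in five of 272 counted reactions of the class show a correction from +13.1 kcal/mol to +14.9 kcal/mol, median +14.0 kcal/mol; here it lies inside that range. Adding 14.0 kcal/mol to the electronic barrier of each of these reactions gave the one in free energy to within 0.9 kcal/mol in at least four cases in five: the margin to keep. Here: 32.2 kcal/mol by the sum, 31.4 kcal/mol by the calculation: 0.8 kcal/mol apart, inside the margin.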